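Look at the ring of five reacting atoms in `C1CC1[N+:6](=[CH2:8])[O-:1].C[C:4]1=[C:9](C)C(=O)OC1=O>>C[C@:4]12C(=O)OC(=O)[C@@:9]1(C)[O:1][N:6](C1CC1)[CH2:8]2`: O1, N6 and C8 come from the one molecule, C4 and C9 from the other. N6 carries a cyclopropyl group and the formal positive charge, and O1 carries the formal negative charge. The alkene sits in a five-membered ring with two carbonyl groups, and each of its two carbons bears a methyl group. Two bonds form, C8-C4 and O1-C9. C8-N6 and C4-C9 each drop to a single bond.

As drawn, from left to right, this step is a 1,3-dipolar cycloaddition of a nitrone to an alkene.

The transition state is endo: the rest of the alkene's ring, the ring that holds C4 and C9, points to the side of N6. How high is the barrier of this step? In which kind of energy do you quote it, and from which zero do you count?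

Let us fix a convention: energies are given in electronic energy at ωB97M-V/def2-TZVP//B3LYP-D3(BJ)/def2-SVP in the gas phase and a barrier is counted from the separated molecules, unless something else is named. On that footing, the saddle point has a barrier that comes to 8.6 kcal/mol above the separated molecules, in electronic energy at ωB97M-V/def2-TZVP//B3LYP-D3(BJ)/def2-SVP in the gas phase.

Now walk through the kinds of energy. Zero-point energy comes next, and you read a barrier that comes to 10.0 kcal/mol above the separated molecules, in electronic energy with zero-point energy at ωB97M-V/def2-TZVP//B3LYP-D3(BJ)/def2-SVP in the gas phase. Enthalpy brings a barrier that comes to 9.4 kcal/mol above the separated molecules, in enthalpy at ωB97M-V/def2-TZVP//B3LYP-D3(BJ)/def2-SVP in the gas phase. Free energy with harmonic modes shows a barrier that comes to 23.5 kcal/mol above the separated molecules, in free energy (harmonic, 1 atm) at ωB97M-V/def2-TZVP//B3LYP-D3(BJ)/def2-SVP in the gas phase. What about the low modes? Treated after Grimme, they give a barrier that comes to 23.8 kcal/mol above the separated molecules, in free energy (low modes after Grimme, 1 atm) at ωB97M-V/def2-TZVP//B3LYP-D3(BJ)/def2-SVP in the gas phase.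

The standard state is the fixed reference concentration or pressure of each species to which a free energy is referred. Switch it, and the harmonic treatment shows a barrier that comes to 21.7 kcal/mol above the separated molecules, in free energy (harmonic, 1 M) at ωB97M-V/def2-TZVP//B3LYP-D3(BJ)/def2-SVP in the gas phase. With the low modes after Grimme, the same switch shows a barrier that comes to 21.9 kcal/mol above the separated molecules, in free energy (low modes after Grimme, 1 M) at ωB97M-V/def2-TZVP//B3LYP-D3(BJ)/def2-SVP in the gas phase.

From where do you count? So far, every figure has started from the separated molecules. The two partners also form a complex, and starting there you read a barrier that comes to 18.1 kcal/mol above the complex of the two partners, in electronic energy at ωB97M-V/def2-TZVP//B3LYP-D3(BJ)/def2-SVP in the gas phase. The same start in free energy carries a barrier that comes to 20.0 kcal/mol above the complex of the two partners, in free energy (low modes after Grimme, 1 M) at ωB97M-V/def2-TZVP//B3LYP-D3(BJ)/def2-SVP in the gas phase.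

How far apart do the two zeros lie? Counted from the complex of the two partners the barrier in electronic energy at B3LYP-D3(BJ)/def2-SVP in the gas phase is 12.3 kcal/mol higher than counted from the separated molecules. One caution: in a basis of this size each partner borrows the other's basis functions once the two are close, which lowers the complex and the transition state by a few kcal/mol against the separated molecules (basis-set superposition).

Where does the step lead?

The step shows a -19.3 kcal/mol reaction energy between the minima at the two ends of the path, in electronic energy at ωB97M-V/def2-TZVP//B3LYP-D3(BJ)/def2-SVP in the gas phase.

The path shows a -11.4 kcal/mol reaction energy between the minima at the two ends of the path, in electronic energy at B3LYP-D3(BJ)/def2-SVP in the gas phase.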